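Which bonds change when this azomethine imine and this alkyne react, and how far, and which way, is the barrier corrected between two kinds of energy?

The groups on and next to the reacting atoms can be read off the drawn reaction, `CC(=O)[N-:9][N+:8](C)=[CH2:6].C1CC1[C:7]#[CH:2]>>CC(=O)[N:9]1[N:8](C)[CH2:6][CH:2]=[C:7]1C1CC1`. As drawn, from left to right, this step is a 1,3-dipolar cycloaddition of an azomethine imine to an alkyne.

The azomethine imine is an open chain with three reacting atoms, C6, N8 and N9. N9 carries the formal negative charge and bears an acetyl group through the carbonyl carbon. N8 carries the formal positive charge and bears a methyl group. C6 is an unsubstituted methylene end with two hydrogens, joined to N8 by a double bond. The two formal charges sit on adjacent atoms, and the molecule has no net charge.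

The alkyne is terminal, with a triple bond between C2 and C7. C2 bears one hydrogen. C7 bears a cyclopropyl group, a three-membered carbon ring joined to C7 through one of its ring carbons.

Two bonds form, and each joins the two molecules. C6-C2 forms between the methylene end and the alkyne carbon that bears hydrogen. N9-C7 forms between the acetylated nitrogen and the alkyne carbon that bears the cyclopropyl group. C6-N8 drops to a single bond. C2-C7 drops to a double bond. The bond between the two nitrogens is a single bond on both sides of the drawn reaction, and the acetyl, methyl and cyclopropyl groups stay on their atoms.

The product holds a new five-membered ring of N9, N8, C6, C2 and C7. Both formal charges are gone, C6 is now a ring methylene, C2 bears one hydrogen, and C7 bears the cyclopropyl group and N9.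

Both barriers count from the separated molecules, at B3LYP-D3(BJ)/def2-SVP in the gas phase, with geometries and harmonic frequencies of that level; in this class two molecules meet at the saddle point. Vibrations keep half a quantum each even at absolute zero: the zero-point energy; its change on the way to the saddle point goes into the barrier. In electronic energy 5.8 kcal/mol, with zero-point energy 6.7 kcal/mol: this reaction's correction comes to +0.9 kcal/mol. Four in five of 54 counted reactions of the class show a correction from +0.7 kcal/mol to +1.2 kcal/mol, median +1.0 kcal/mol. A margin of 0.3 kcal/mol around the electronic barrier plus 1.0 kcal/mol took in at least four in five of these reactions: keep it for a further reaction. For this reaction the sum is 6.8 kcal/mol, the computed barrier 6.7 kcal/mol: a gap of 0.1 kcal/mol, inside the margin.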